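Student: If the propyl group on a cyano carbon is replaced by a methoxymethyl group, what happens to the ring-forming step?

Tutor: What does one oxygen atom in the side chain do to a step in which that chain keeps all its own bonds? Let us begin with the two reactions as drawn. The propyl member is `C[C:5]#[N+:7][CH2-:4].CCC[C:9]#[N:1]>>CCC[C:9]1=[N:1][CH2:4][N:7]=[C:5]1C`, and the methoxymethyl member is `C[C:5]#[N+:7][CH2-:4].COC[C:9]#[N:1]>>COC[C:9]1=[N:1][CH2:4][N:7]=[C:5]1C`.

The molecule `[CH2-:4][N+:7]#[C:5]C` stands in both reactions. Its carbon C4 carries the negative formal charge, N7 carries the positive one, and C5, bonded to N7, holds a methyl group. The partner is `CCC[C:9]#[N:1]` in one reaction and `COC[C:9]#[N:1]` in the other, with C9 as the cyano carbon and N1 as the cyano nitrogen. Two bonds form: C5-C9 and C4-N1. C9-N1 and C5-N7 are triple bonds in the reactants and double bonds in the product. Each product holds a five-membered ring.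

Now locate the change. The varied group stands on C9, an atom that gains a bond. Both chains have three atoms, and in both the atom attached to C9 is a methylene carbon. The next atom along is a carbon in the propyl group and an oxygen in the methoxymethyl group. The swap itself therefore lies one atom beyond the group's point of attachment.

That leaves three open questions. What happens to the barrier? What happens at the transition state? Where does the step end?

Take the barrier to begin with: barriers are counted from the separated molecules; unless something else is named they are given in electronic energy, in the gas phase, at ωB97M-V/def2-TZVP//B3LYP-D3(BJ)/def2-SVP. For this pair of partners, going from the methoxymethyl member to the propyl member raises the barrier in electronic energy above the separated molecules at ωB97M-V/def2-TZVP//B3LYP-D3(BJ)/def2-SVP in the gas phase by 3.7 kcal/mol, from 5.1 kcal/mol to 8.8 kcal/mol.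

Next comes the transition state of each member, and for that we need a measure of bond change: bond orders are Wiberg bond orders in the IAO basis, at B3LYP-D3(BJ)/def2-SVP. The bond that touches the varied group is C5-C9, so ask how long it is in each member. Then move to the nitrogen end of the cyano group and ask the same of C4-N1. How far have these two bonds come, and how evenly do they change? For these questions, the two members are about the same in the C5-C9 distance, the C4-N1 distance, the mean share of their change in bond order that the two forming bonds have made and the synchronicity, all at the transition state. As for the position along the path, the transition state is early in both members.

Now look at where the step ends, with C9 in the new ring and the side chain still attached to it. For the two products, the reaction energy in electronic energy between the separate, relaxed molecules of the two sides at ωB97M-V/def2-TZVP//B3LYP-D3(BJ)/def2-SVP in the gas phase for the propyl member, -64.4 kcal/mol, is higher than that for the methoxymethyl member, -67.7 kcal/mol.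

One more look at the two barriers, this time with the energies of the optimised structures themselves: the barrier in electronic energy above the separated molecules at B3LYP-D3(BJ)/def2-SVP in the gas phase for the propyl member, 5.8 kcal/mol, is higher than that for the methoxymethyl member, 2.2 kcal/mol.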